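`CC(=O)[C:4]1=[C:7](C)[CH2:8][S:9](=O)(=O)[CH2:2]1>>CC(=O)[C:4]([C:7](C)=[CH2:8])=[CH2:2].O=[S:9]=O`

`COC(=O)[C:4]1=[C:7](C)[CH2:8][S:9](=O)(=O)[CH2:2]1>>COC(=O)[C:4]([C:7](C)=[CH2:8])=[CH2:2].O=[S:9]=O`

One class holds both reactions shown: taken from left to right as drawn, either one is a cheletropic loss of sulfur dioxide from a 3-sulfolene to a diene.

The single change between the two structures is the group on C4, an acetyl group in the acetyl member and a methoxycarbonyl group in the methoxycarbonyl member. Each group is attached to C4 through its carbonyl carbon, which bears a methyl group in the acetyl member and a methoxy group in the methoxycarbonyl member. The left-hand side of each reaction is one molecule, with a five-membered ring of four carbon atoms and one sulfur atom. The right-hand side of each reaction is two molecules: an open-chain diene and sulfur dioxide. The same bonds change in both members. C8-S9 breaks, and C2-S9 breaks. C8-C7 rises to a double bond, and C4-C2 rises to a double bond. C7-C4 drops to a single bond. On the left-hand side, the changed group stands on C4, a ring atom joined by a double bond to C7 and by a single bond to C2, with C2 lying between C4 and S9. On the right-hand side, the changed group stands on the same atom, now joined by a double bond to the methylene end C2 and by a single bond to C7.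

The same structures, those optimised at B3LYP-D3(BJ)/def2-SVP, are used at both levels; both reaction energies are defined alike: the difference between the separate, relaxed molecules of the two sides, with the left-hand side subtracted; the four reaction energies are electronic energies, computed for the gas phase; which member has the lower, that is the more negative, reaction energy is said only for differences above 1.0 kcal/mol.

At M06-2X/def2-TZVP the reaction energy of the acetyl member is 19.2 kcal/mol and that of the methoxycarbonyl member 20.8 kcal/mol; the acetyl member's reaction energy is the lower of the two, by 1.6 kcal/mol.

The reaction energies at ωB97M-V/def2-TZVP are 19.7 kcal/mol (the acetyl member) and 21.9 kcal/mol (the methoxycarbonyl member); the two differ by 2.2 kcal/mol, with the acetyl member the lower.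

The methoxycarbonyl member's reaction energy less the acetyl member's equals the energy of an exchange on paper, in which the methoxycarbonyl member's reaction runs forwards and the acetyl member's backwards.

Putting ωB97M-V/def2-TZVP in place of M06-2X/def2-TZVP shifts the acetyl member's reaction energy by +0.5 kcal/mol and the methoxycarbonyl member's by +1.1 kcal/mol; that takes the difference from +1.6 kcal/mol to +2.2 kcal/mol: a change of 0.6 kcal/mol.

For 397 pairs from 293 reactions of the class, the median shift of a reaction energy is 0.9 kcal/mol in size, the median change of a difference 0.2 kcal/mol; eight in ten differences change by 0.5 kcal/mol or less; 300 pairs can be ranked at M06-2X/def2-TZVP, and at ωB97M-V/def2-TZVP the ranking is unchanged in 285, reversed in none and lost, as too close, in 15; this pair was itself counted.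

On a further pair from this class, carry the difference at M06-2X/def2-TZVP over unchanged; eight times out of ten the difference at ωB97M-V/def2-TZVP lies within 0.5 kcal/mol of that; the ranking is kept in 285 of 300 ranked pairs; single reaction energies are shifted at least twice as much, 0.9 kcal/mol against 0.2 kcal/mol in the median; the accuracy of either level is not what these counts test.

In this pair the difference changes by 0.6 kcal/mol, outside the rule's 0.5 kcal/mol; the acetyl member stays the lower member, at M06-2X/def2-TZVP and at ωB97M-V/def2-TZVP.

How often such an estimate holds was counted on some computed cases of the class; for further cases it may hold less often.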